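The hydrogen member as drawn: `[CH:4]#[N+:9][S-:8].CO[C:7]#[CH:2]>>CO[c:7]1[s:8][n:9][cH:4][cH:2]1`

The phenyl member as drawn: `c1ccc([C:4]#[N+:9][S-:8])cc1.CO[C:7]#[CH:2]>>CO[c:7]1[s:8][n:9][c:4](-c2ccccc2)[cH:2]1`

One class holds both reactions shown: taken from left to right as drawn, either one is a 1,3-dipolar cycloaddition of a nitrile sulfide to an alkyne.

One group separates the two: C4 carries a hydrogen atom in the hydrogen member and a phenyl ring in the phenyl member. Two molecules stand on the left-hand side of each reaction. One is the nitrile sulfide, a chain of C4, N9 and S8 with a formal plus charge on N9 and a formal minus charge on S8. The other is the alkyne, where C7 bears a methoxy group and C2 bears a hydrogen atom. One uncharged molecule with a five-membered ring stands on the right-hand side of each reaction. Its ring runs from C7 to S8, N9, C4 and C2, and back to C7. The right-hand side has two bonds that the left-hand side has not: C4-C2 forms and S8-C7 forms. C4-N9 and C2-C7 are triple bonds on the left; on the right, each is a bond of the ring. The changed group sits directly on C4, an atom whose bonds change, on both sides: on the left at the carbon end of the nitrile sulfide, on the right at the ring carbon between N9 and C2.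

One definition serves both members: right-hand side less left-hand side, taken between the separate, relaxed molecules of the two sides; two reaction energies within 1.0 kcal/mol of each other are too close to call; otherwise the more negative one is named as the lower; gas phase and electronic energy are common to the four reaction energies; the same structures, those optimised at B3LYP-D3(BJ)/def2-SVP, are used at both levels.

Taken at B3LYP-D3(BJ)/def2-SVP, the reaction energy is -90.7 kcal/mol in the hydrogen member's case and -86.4 kcal/mol in the phenyl member's: the hydrogen member is lower in reaction energy by 4.3 kcal/mol.

The hydrogen member's reaction energy at ωB97M-V/def2-TZVP amounts to -96.2 kcal/mol, the phenyl member's to -93.1 kcal/mol; the hydrogen member's reaction energy is the lower of the two, by 3.1 kcal/mol.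

The difference, the phenyl member's reaction energy less the hydrogen member's, is what a formal exchange would cost or give: the phenyl member's reaction forwards together with the hydrogen member's backwards.

On going from B3LYP-D3(BJ)/def2-SVP to ωB97M-V/def2-TZVP the reaction energy of the hydrogen member shifts by -5.5 kcal/mol, the one of the phenyl member by -6.7 kcal/mol: the difference goes from +4.3 kcal/mol to +3.1 kcal/mol, a change of 1.2 kcal/mol.

In this class, where 363 pairs of 281 reactions are counted, by size, reaction energies shift by 6.6 kcal/mol in the median and differences change by 0.5 kcal/mol; eight in ten differences change by no more than 1.1 kcal/mol; for the 186 pairs that can be ranked at B3LYP-D3(BJ)/def2-SVP, the ranking at ωB97M-V/def2-TZVP is the same in 164, reversed in 6 and too close to call in 16; that count includes this pair.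

For a pair of the class that was not counted, no correction is applied: the difference at B3LYP-D3(BJ)/def2-SVP is taken over at ωB97M-V/def2-TZVP, and eight times out of ten that misses by 1.1 kcal/mol or less; the ranking is kept in 164 of 186 ranked pairs; the 0.5 kcal/mol of a difference compares with 6.6 kcal/mol for a reaction energy on its own: at least double; the counts compare one setting with the other and give no verdict on either level.

The rule, applied to this pair, misses by 1.2 kcal/mol, outside the 1.1 kcal/mol allowed; at B3LYP-D3(BJ)/def2-SVP as at ωB97M-V/def2-TZVP, the lower reaction energy belongs to the hydrogen member.

How often such an estimate holds was counted on some computed cases of the class; for further cases it may hold less often.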